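`C/[N+:5]([CH2-:7])=[CH:3]/[C:9](C)=[O:4].CO[C:8]#[C:1]C`

Two bonds have to be made, C3-C8 and C7-C1, and none has to be broken in this reaction: `C/[N+:5]([CH2-:7])=[CH:3]/[C:9](C)=[O:4].CO[C:8]#[C:1]C>>CO[C:8]1=[C:1](C)[CH2:7][N:5](C)[C@@H:3]1[C:9](C)=[O:4]`. As drawn, from left to right, this step is a 1,3-dipolar cycloaddition of an azomethine ylide to an alkyne.

What does each molecule bring to those bonds? The ylide `C/[N+:5]([CH2-:7])=[CH:3]/[C:9](C)=[O:4]` has its formal positive charge on N5, which bears a methyl group and is double-bonded to C3. Its other carbon, C7, is a methylene end with the formal negative charge. C3 bears one hydrogen and an acetyl group, with C9 as the carbonyl carbon and O4 as its oxygen.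

Which end of the alkyne goes to which end of the ylide? The alkyne `CO[C:8]#[C:1]C` is unsymmetrical: C8 bears a methoxy group and C1 a methyl group. As drawn, C8 bonds to C3, and C1 bonds to C7.

What does the product look like? The structure `CO[C:8]1=[C:1](C)[CH2:7][N:5](C)[C@@H:3]1[C:9](C)=[O:4]` is a five-membered ring of N5, C3, C8, C1 and C7, with no formal charge. C8-C1, a triple bond in the alkyne, is a double bond in the ring, and the carbon-nitrogen double bond of the ylide is a single bond there. C3 is a stereocentre, drawn as one enantiomer.

Every barrier is taken from the separated molecules; barriers are told in electronic energy, at B3LYP-D3(BJ)/def2-SVP; every structure stays as optimised in the gas phase; a solvent model changes the energy alone. From the gas phase to a conductor-like polarizable continuum model of toluene this step's barrier goes from 3.7 kcal/mol to 5.5 kcal/mol; that makes a shift of +1.8 kcal/mol. With 208 steps of this class counted, eight of ten shifts lie from +1.0 kcal/mol to +1.8 kcal/mol, around a median of +1.5 kcal/mol; this step, itself not counted, lies at the upper edge of that span. Should a further step of the class come up, the barrier in the conductor-like model of toluene is estimated as the one in the gas phase plus 1.5 kcal/mol, the margin being 0.5 kcal/mol, the farthest that the span runs from its median; the margin tells how well the one medium's barrier can stand in for the other's, nothing on the continuum model's accuracy. On the present step 3.7 kcal/mol plus 1.5 kcal/mol comes out at 5.2 kcal/mol, while the conductor-like model of toluene gives 5.5 kcal/mol, and that leaves 0.3 kcal/mol, inside the margin; with nothing added the gap would be 1.8 kcal/mol.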